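Which end of the alkyne bonds to which end of the nitrile imine here, and how high is the barrier for each choice?

Let us begin with the two molecules as drawn. One partner is `[CH:5]#[N+:1][NH-:4]`. Its C5 carries one hydrogen and is triple-bonded to N1, which bears the formal plus charge. N1 is joined to N4, which carries one hydrogen and the formal minus charge. The other partner is `Fc1c(F)c(F)c(C[C:8]#[CH:2])c(F)c1F`. Its triple bond runs between C2, which holds a hydrogen, and C8, which holds a methylene group. That methylene links C8 to a six-membered ring with five fluorines on it. The alkyne therefore has one bare end and one end with the pentafluorobenzyl group on it.

Each end of the dipole must find an end of the alkyne, and there are two ways to pair them. One pairing, drawn as `[CH:5]#[N+:1][NH-:4].Fc1c(F)c(F)c(C[C:8]#[CH:2])c(F)c1F>>Fc1c(F)c(F)c(C[c:8]2[nH:4][n:1][cH:5][cH:2]2)c(F)c1F`, forms C5-C2 and N4-C8. This is the substituted carbon at nitrogen path, and it leads to `Fc1c(F)c(F)c(Cc2ccn[nH]2)c(F)c1F`. The other pairing, drawn as `[CH:5]#[N+:1][NH-:4].Fc1c(F)c(F)c(C[C:8]#[CH:2])c(F)c1F>>Fc1c(F)c(F)c(C[c:8]2[cH:5][n:1][nH:4][cH:2]2)c(F)c1F`, forms C5-C8 and N4-C2. This is the substituted carbon at carbon path, and it leads to `Fc1c(F)c(F)c(Cc2cn[nH]c2)c(F)c1F`. Either way a five-membered ring closes.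

What would one expect from the structures alone? The forecaster reasoned that the reactive density of the dipole would sit on C5, with N4 as the weaker partner. It thought that the methylene would let the fluorinated ring act on the triple bond by a mild inductive pull alone. It judged that the terminal C2 would be the more exposed site for the carbon-carbon bond, and that the nitrogen-carbon bond would be tolerated better at C8. The forecaster expected that the substituted carbon at nitrogen path would have the lower barrier. It also judged that the electronic bias would be mild for a benzyl group, and it guessed a figure for the gap between the two barriers.

A word on the energies: unless something else is named, barriers are counted from the separated molecules and given in electronic energy, in the gas phase, at ωB97M-V/def2-TZVP//B3LYP-D3(BJ)/def2-SVP. As to the ordering of the two paths, the blind forecast that the substituted carbon at nitrogen path would have the lower barrier holds: the barrier in electronic energy above the separated molecules at ωB97M-V/def2-TZVP//B3LYP-D3(BJ)/def2-SVP in the gas phase on the substituted carbon at nitrogen path, 7.2 kcal/mol, is lower than that on the substituted carbon at carbon path, 9.2 kcal/mol. The blind forecast of 2.0 kcal/mol for the gap by which the substituted carbon at nitrogen path would lie below the other, both barriers taken in electronic energy above the separated molecules at ωB97M-V/def2-TZVP//B3LYP-D3(BJ)/def2-SVP in the gas phase, came out exactly right, which counts as a hit.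

Now we can walk each path to its saddle point, where the reacting atoms form a ring of five atoms in both cases. One convention is needed for what comes next: by bond order is meant the Wiberg bond order in the IAO basis, at B3LYP-D3(BJ)/def2-SVP.

Take the pairing of C5 with C2. Its saddle point has C5-C2 at 2.31 Å and N4-C8 at 2.46 Å at the transition state of the substituted carbon at nitrogen path. In terms of bond order, C5-C2 has made 18% of its change in bond order, and N4-C8 has made 14% of its change in bond order. C5-C2 and N4-C8 are about equally far along at the transition state of the substituted carbon at nitrogen path.

Take now the pairing of C5 with C8. Its saddle point has C5-C8 at 2.33 Å and N4-C2 at 2.39 Å at the transition state of the substituted carbon at carbon path. Here C5-C8 has made 17% of its change in bond order, and N4-C2 has made 16% of its change in bond order. At the transition state of the substituted carbon at carbon path, C5-C8 and N4-C2 are about equally far along. Seen along the whole reaction, the transition state is early in both paths.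

Now for the choice between the two pairings. In the calculation, the substituted carbon at nitrogen path is favoured over the substituted carbon at carbon path, of the paths computed. Measured on the barriers, the barrier in electronic energy above the separated molecules at ωB97M-V/def2-TZVP//B3LYP-D3(BJ)/def2-SVP in the gas phase of the substituted carbon at carbon path lies 2.0 kcal/mol above that of the substituted carbon at nitrogen path.

What stands at the end of each path? Each one ends in a pyrazole, and the reaction energy in electronic energy between the separate, relaxed molecules of the two sides at ωB97M-V/def2-TZVP//B3LYP-D3(BJ)/def2-SVP in the gas phase on the substituted carbon at carbon path, -112.0 kcal/mol, is higher than that on the substituted carbon at nitrogen path, -113.2 kcal/mol. One more look at the two saddle points closes the answer: the barrier in electronic energy above the separated molecules at B3LYP-D3(BJ)/def2-SVP in the gas phase on the substituted carbon at carbon path, 6.3 kcal/mol, is higher than that on the substituted carbon at nitrogen path, 3.6 kcal/mol.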